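`C/[C:4](c1ccc(Br)cc1)=[S+:7]\[O-:1].FC(F)(F)[C:2]#[CH:5]>>C[C@:4]1(c2ccc(Br)cc2)[S:7][O:1][C:2](C(F)(F)F)=[CH:5]1`

`C/[C:4](C1OCCO1)=[S+:7]\[O-:1].FC(F)(F)[C:2]#[CH:5]>>C[C@@:4]1(C2OCCO2)[S:7][O:1][C:2](C(F)(F)F)=[CH:5]1`

The two reactions drawn here belong to one class: read from left to right, each is a 1,3-dipolar cycloaddition of a sulfine (a thiocarbonyl oxide) to an alkyne.

The alkyne is the same in the 4-bromophenyl member and the 1,3-dioxolan-2-yl member: a terminal triple bond between C2 and C5, with a trifluoromethyl group on C2 and a hydrogen on C5. The sulfine is built the same way in both as well. C4 is double-bonded to S7, S7 carries a formal plus charge and is joined to O1, O1 carries a formal minus charge, and C4 also bears a methyl group. In both reactions two bonds form: C4-C5 and O1-C2. The sulfine carbon C4 ends up on the alkyne carbon that bears the hydrogen, and the sulfine oxygen on the alkyne carbon that bears the trifluoromethyl group. C4-S7 drops to a single bond, and C5-C2 goes from a triple bond to a double bond. No bond is drawn as breaking. The one group that is changed sits on C4, an atom that gains a bond. In the 4-bromophenyl member it is a benzene ring with a bromine opposite the point of attachment. In the 1,3-dioxolan-2-yl member it is a saturated five-membered ring with two oxygens, joined to C4 through the carbon between them. Each product is a neutral five-membered ring running C4, S7, O1, C2, C5, with the C5-C2 double bond inside it. In each product C4 has four different neighbours: the methyl group, the changed group, S7 and C5.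

One set of geometries, from B3LYP-D3(BJ)/def2-SVP, serves both levels; the kind of energy and the medium stay the same throughout: electronic energy, in the gas phase; for either member a barrier is the height above the separated molecules; at 1.0 kcal/mol or less a gap counts as too close to call. At B3LYP-D3(BJ)/def2-SVP one finds a barrier of 10.5 kcal/mol for the 4-bromophenyl member and of 10.7 kcal/mol for the 1,3-dioxolan-2-yl member; at 0.2 kcal/mol apart the two are too close to call. The 4-bromophenyl member comes to a barrier of 18.2 kcal/mol at B3LYP-D3(BJ)/def2-TZVP, the 1,3-dioxolan-2-yl member to one of 19.3 kcal/mol; between the two lies a gap of 1.1 kcal/mol, the 4-bromophenyl member being the lower. The barriers move by +7.7 kcal/mol for the 4-bromophenyl member and by +8.6 kcal/mol for the 1,3-dioxolan-2-yl member between B3LYP-D3(BJ)/def2-SVP and B3LYP-D3(BJ)/def2-TZVP; the 1,3-dioxolan-2-yl member's barrier less the 4-bromophenyl member's makes a gap of +0.2 kcal/mol before the change and of +1.1 kcal/mol after, a move of 0.9 kcal/mol. Across 562 counted pairs of 457 reactions in this class, the median size of a barrier's move is 8.1 kcal/mol, that of a gap's move 0.6 kcal/mol; 1.0 kcal/mol or less is the move of eight gaps in ten; among the 276 pairs with a called gap at B3LYP-D3(BJ)/def2-SVP the order is the same at B3LYP-D3(BJ)/def2-TZVP for 217, the other way round for none and too close to call for 59; the count takes in this pair too. Should a further pair of this class come up, take the gap at B3LYP-D3(BJ)/def2-SVP as the estimate of the gap at B3LYP-D3(BJ)/def2-TZVP, usually to within 1.0 kcal/mol; the barriers themselves move at least twice as far: 8.1 kcal/mol in the median against 0.6 kcal/mol; how true either level is lies outside these numbers. The gap of this pair moves by 0.9 kcal/mol, which lies within the 1.0 kcal/mol that covers eight cases of ten; and an order that cannot be called at B3LYP-D3(BJ)/def2-SVP is called at B3LYP-D3(BJ)/def2-TZVP: the lower barrier is the 4-bromophenyl member's.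

How often such an estimate holds was counted on some computed cases of the class; for further cases it may hold less often.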